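In the reaction as drawn, `F[C:9](=[CH2:8])[CH:3]=[O:1].C1C[CH:6]=[CH:2]O1>>F[C:9]1=[CH:3][O:1][C@@H:6]2CCO[C@@H:2]2[CH2:8]1`, a fluorine sits on C9, next to the methylene end C8 and the aldehyde carbon C3, and the ring oxygen of the other molecule sits on C2, next to C6. The step drawn here, read from left to right, is a hetero-Diels-Alder reaction of a heterodiene with an alkene. The heterodiene is an unsaturated aldehyde whose four-atom chain runs from O1 through C3 and C9 to C8: O1 is the carbonyl oxygen, C3 bears one hydrogen, C9 bears the fluorine and C8 bears two hydrogens. The alkene is a five-membered cyclic enol ether with its double bond C2-C6 in the ring; C2 bears one hydrogen and the ring oxygen, and C6 bears one hydrogen and a ring methylene group. Two bonds form, C8-C2 and O1-C6, and each joins an end of the chain to an alkene carbon. C3-O1 drops to a single bond, C8-C9 drops to a single bond, and C9-C3 rises to a double bond. C2-C6 drops to a single bond. New in the product is a six-membered ring that holds O1 and a fluorine-bearing carbon-carbon double bond, fused to the five-membered ring at C2-C6; C2 and C6 are now stereocentres. In this class two molecules meet at the saddle point; level, geometries and harmonic frequencies: B3LYP-D3(BJ)/def2-SVP; ideal gases, 298.15 K, 1 atm each; barriers count from the separated molecules. This step's numbers are for its endo transition state. Zero-point energy, thermal enthalpy and entropy all change on the way up; the first two changes, and minus the temperature times the third, make the electronic barrier a free energy of activation. A correction of +14.8 kcal/mol leads from this step's barrier of 19.8 kcal/mol in electronic energy to 34.6 kcal/mol in free energy. Two molecules become one unit at the saddle point, so free motion turns into vibration: the entropy term alone comes to +14.2 kcal/mol. Counted over 153 of the class's steps, the correction has a median of +14.6 kcal/mol; the middle four fifths reach from +13.8 kcal/mol to +15.5 kcal/mol; the step told here lies inside that range. A margin of 0.9 kcal/mol around the electronic barrier plus 14.6 kcal/mol took in at least four in five of these steps: keep it for a further step. For this step the sum is 34.4 kcal/mol, the computed barrier 34.6 kcal/mol: a gap of 0.2 kcal/mol, inside the margin. B3LYP-D3(BJ)/def2-SVP puts this step's electronic barrier too low: on the same geometries ωB97M-V/def2-TZVP gives 27.9 kcal/mol.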